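The question is how high the barrier lies and what the transition state looks like for `CN(C)C(=O)[C:2]([CH:5]=[CH2:3])=[CH2:9].FC(F)[CH:6]=[O:7]>>CN(C)C(=O)[C:2]1=[CH:5][CH2:3][C@H:6](C(F)F)[O:7][CH2:9]1`.

The forecaster could see these structures, the bonds that change, the level and the medium; it could see no number of the calculation. As drawn, from left to right, this step is a hetero-Diels-Alder reaction of a diene with a heterodienophile. Partner A is `[CH2:3]=[CH:5][C:2](=[CH2:9])C(=O)N(C)C`, which bears C2, C3, C5 and C9, and partner B is `[O:7]=[CH:6]C(F)F`, which bears C6 and O7. On the drawing, C3-C6 and C9-O7 are the two new bonds, and they close a six-membered ring through C2, C5, C3, C6, O7 and C9. C5-C2 rises to a double bond. C3-C5, C2-C9 and C6-O7 each drop to a single bond. The dimethylamide group stands on C2, and the difluoromethyl group stands on C6.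

The forecaster reasoned that the dimethylamide group on C2 would not help a diene that must donate into a carbonyl. It thought that the difluoromethyl group would make the carbonyl strongly electrophilic. The forecaster judged a carbonyl dienophile to be a poor partner for such a diene and expected a barrier to match. The forecaster reasoned that the nucleophilic terminus C3 would attack the electrophilic carbon C6. It expected C3-C6 to be fairly advanced at the transition state and C9-O7 to be still long. The forecaster concluded from that uneven pair of bonds and a moderate reaction energy that the transition state would be central.

The energy comes next. The setting, unless another is named: electronic energy, ωB97M-V/def2-TZVP//B3LYP-D3(BJ)/def2-SVP, the gas phase, with a barrier measured from the separated molecules. For the step as a whole the calculation gives a -35.7 kcal/mol reaction energy at ωB97M-V/def2-TZVP//B3LYP-D3(BJ)/def2-SVP in the gas phase, in electronic energy, between the separate, relaxed molecules of the two sides. Level after level on the same structures (the saddle point and the minima on both sides, from B3LYP-D3(BJ)/def2-SVP), the barrier in electronic energy above the separated molecules in the gas phase reads 6.8 kcal/mol at B3LYP-D3(BJ)/def2-SVP, 13.6 kcal/mol at B3LYP/6-31G(d), 10.8 kcal/mol at PBE0-D3(BJ)/def2-TZVP, 10.5 kcal/mol at ωB97X-D/def2-SVP and 15.2 kcal/mol at ωB97M-V/def2-TZVP. The blind forecast of 24.0 kcal/mol for the barrier in electronic energy above the separated molecules at ωB97M-V/def2-TZVP//B3LYP-D3(BJ)/def2-SVP in the gas phase was 8.8 kcal/mol too high.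

The saddle point behind these figures has a single imaginary frequency of 511i cm-1. What does it cost the partners to reach that shape? The electronic distortion energy of partner A at B3LYP-D3(BJ)/def2-SVP in the gas phase, 22.2 kcal/mol, is larger than that of partner B, 16.1 kcal/mol. Against that cost stands an electronic interaction energy of -31.6 kcal/mol between the two distorted partners at the transition state at B3LYP-D3(BJ)/def2-SVP in the gas phase. Between the frontier orbitals, the gap from the HOMO of partner B to the LUMO of partner A at B3LYP-D3(BJ)/def2-SVP, 6.6 eV, is larger than the gap from the HOMO of partner A to the LUMO of partner B at B3LYP-D3(BJ)/def2-SVP, 4.8 eV.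

By bond order is meant the Wiberg bond order in the IAO basis, by charge the IAO charge, at B3LYP-D3(BJ)/def2-SVP. Partner A has given up 0.27 e of charge at the transition state, and partner B has taken up 0.27 e of charge at the transition state. The oxygen carries a charge of -0.35 e on O7 at the reactant end of the path and a charge of -0.47 e on O7 at the transition state.

Bond lengths come next, starting from C3-C6 at 1.54 Å at the product end of the path. The saddle point has C3-C6 at 1.99 Å at the transition state. The forecast of 2.02 Å for C3-C6 was 0.03 Å too long, which counts as a hit. For the carbon-oxygen bond the reference is C9-O7 at 1.42 Å at the product end of the path, and the saddle point has C9-O7 at 2.15 Å at the transition state. The forecast of 2.60 Å for C9-O7 was 0.45 Å too long.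

How far have the forming bonds come? The saddle point holds a C3-C6 bond order of 0.49 and a C9-O7 bond order of 0.28. C3-C6 has covered 48% of the way to its product bond order, and C9-O7 has covered 29% of the way to its product bond order. On average the two forming bonds stand at 39% of their change in bond order. The two forming bonds show a synchronicity of 0.76 at the transition state. The path runs in one stage. On the position of the saddle point along the path: the blind forecast that the transition state would be central does not hold: the transition state is early.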